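Look at the structure before anything else: `C[C:4]([O:7][C@H:8](c1cccc(F)c1)[CH:1]=[CH2:6])=[CH2:5]`. You see O7 joined to C4 and to C8. C4 carries a methyl group and the methylene end C5. C8 carries a hydrogen, the vinyl unit C1-C6 and a 3-fluorophenyl ring. Swap that ring for a tert-butyl group and you have the second member, `C=C[C@H](OC(=C)C)C(C)(C)C`.

What happens to these molecules? The reaction as drawn for the 3-fluorophenyl member is `C[C:4]([O:7][C@H:8](c1cccc(F)c1)[CH:1]=[CH2:6])=[CH2:5]>>C[C:4](=[O:7])[CH2:5][CH2:6]/[CH:1]=[CH:8]\c1cccc(F)c1`. C5-C6 forms and O7-C8 breaks. C4-O7 rises to a double bond and C8-C1 rises to a double bond, while C5-C4 drops to a single bond and C1-C6 drops to a single bond. The reacting atoms make a ring of six atoms at the transition state, in a boat shape. Where does the varied group sit? Directly on C8, an atom whose bond to O7 breaks.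

What would you expect from the structures alone? The forecaster reasoned that C8 would carry a share of positive charge at the transition state. It reasoned that an aryl ring on C8 could conjugate with the developing double bond to C1 and spread that charge. The meta fluorine was thought to trim this benefit, but the forecaster judged that the ring would still act essentially as a phenyl group. A tert-butyl group would offer no conjugation, and it should also sit close to the vinyl ether fragment in the boat. The forecaster concluded that the 3-fluorophenyl member would have the lower barrier, and it guessed a size for the gap between the two.

Unless something else is named, barriers are counted from the reactant at its lowest located minimum and given in electronic energy, in the gas phase, at ωB97M-V/def2-TZVP//B3LYP-D3(BJ)/def2-SVP. The blind forecast that the 3-fluorophenyl member would have the lower barrier holds: the barrier in electronic energy above the reactant at its lowest located minimum at ωB97M-V/def2-TZVP//B3LYP-D3(BJ)/def2-SVP in the gas phase for the 3-fluorophenyl member, 35.6 kcal/mol, is lower than that for the tert-butyl member, 39.2 kcal/mol. Side by side, the barrier in electronic energy above the reactant at its lowest located minimum at ωB97M-V/def2-TZVP//B3LYP-D3(BJ)/def2-SVP in the gas phase of the 3-fluorophenyl member lies 3.6 kcal/mol below that of the tert-butyl member. For the gap itself, the blind forecast of 3.0 kcal/mol for the gap by which the 3-fluorophenyl member would lie below the other, both barriers taken in electronic energy above the reactant at its lowest located minimum at ωB97M-V/def2-TZVP//B3LYP-D3(BJ)/def2-SVP in the gas phase, came out 0.6 kcal/mol too small, which counts as a hit.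

What do the two transition states look like? Bond orders are Wiberg bond orders in the IAO basis and charges are IAO charges, at B3LYP-D3(BJ)/def2-SVP. Start at C8, where the change was made, and with its bond to O7. The two members are about the same in the O7-C8 distance, the charge on C5, the charge on O7, the charge on C8 and the charge on C6, all at the transition state. Now the forming bond, C5-C6: C5-C6 at the transition state of the 3-fluorophenyl member, 2.48 Å, is longer than that bond at the transition state of the tert-butyl member, 2.42 Å.

How do the two bonds compare inside each structure? The 3-fluorophenyl member shows C5-C6 at 2.48 Å and O7-C8 at 1.97 Å at the transition state of the 3-fluorophenyl member, and at the transition state of the 3-fluorophenyl member, C5-C6 is less advanced than O7-C8. The tert-butyl member shows C5-C6 at 2.42 Å and O7-C8 at 2.00 Å at the transition state of the tert-butyl member, and at the transition state of the tert-butyl member, O7-C8 is further along than C5-C6.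

Where on the path do these structures sit? The transition state is central in both members. And where does the step end? The reaction energy in electronic energy between the reactant and the product, each at its lowest located minimum at ωB97M-V/def2-TZVP//B3LYP-D3(BJ)/def2-SVP in the gas phase for the tert-butyl member, -15.6 kcal/mol, is higher than that for the 3-fluorophenyl member, -20.1 kcal/mol.

Last, come back to the barriers: the barrier in electronic energy above the reactant at its lowest located minimum at B3LYP-D3(BJ)/def2-SVP in the gas phase for the tert-butyl member, 32.2 kcal/mol, is higher than that for the 3-fluorophenyl member, 28.5 kcal/mol.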